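Bonds to make and break in `O=[C:8]=[CH:5]/[CH:2]=[CH:6]\[CH:7]=[CH:1]/Cl>>O=[C:8]1[CH:5]=[CH:2][CH:6]=[CH:7][C@H:1]1Cl`: C8-C1 is the one new bond, and no pair of atoms comes apart. As drawn, from left to right, this step is a six-electron ring closure of a dienylketene to a cyclohexa-2,4-dienone. The left side is an open chain of six carbons, with a ketene at one end, its oxygen on C8, and an alkene carbon bearing chlorine at the other end, C1. The right side is a six-membered carbon ring, a ketone with its carbonyl carbon at C8 and the chlorine on the neighbouring ring carbon C1. Along the old chain, C8-C5 drops to a single bond, C2-C6 drops to a single bond and C7-C1 drops to a single bond, while C5-C2 rises to a double bond and C6-C7 rises to a double bond. At the new bond, C8 carries no hydrogen; C1 carries one hydrogen beside its chlorine and is drawn as a stereocentre in the ring, with one configuration shown.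

The geometries come from B3LYP-D3(BJ)/def2-SVP and stay the same at both levels; the comparison is of electronic energies in the gas phase; reaction energies are differences between the minima at the two ends of the path. This step's reaction energy reads -21.8 kcal/mol at M06-2X/def2-TZVP and -24.3 kcal/mol at ωB97M-V/def2-TZVP; the shift is -2.5 kcal/mol. Within the class, over 67 counted steps, the median shift is -2.0 kcal/mol, with eight of ten between -2.4 kcal/mol and -1.8 kcal/mol; among those counted, this step lies under that span. Given a further step of the class, take 2.0 kcal/mol off its reaction energy at M06-2X/def2-TZVP to estimate the one at ωB97M-V/def2-TZVP, allowing 0.4 kcal/mol, that span's farthest reach from its median; what the margin covers is the shift's spread among the counted steps, not the error of either level. Applied to this step, the rule turns -21.8 kcal/mol into -23.8 kcal/mol (less 2.0 kcal/mol), where ωB97M-V/def2-TZVP gives -24.3 kcal/mol; the two values lie 0.5 kcal/mol apart, outside the margin.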